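The question is which bonds change in the step `C[CH3:5].[H]/[N:9]=[N+:4](/C(=C)C)[C-:2]=C>>C=C(C)[N:4]([C:2](=C)[CH2:5]C)[NH2:9]`, and what barrier that step has. Ethane, `C[CH3:5]`, offers C5, which carries a methyl group, H5 and two further hydrogens. The other molecule, `[H]/[N:9]=[N+:4](\[C-:2]=C)C(=C)C`, has the formal positive charge on N4, and N4 carries an isopropenyl group, C2 and N9. C2 has the formal negative charge and a double bond to a methylene end, and N9 carries one hydrogen and a double bond to N4. The bonds that change in this step: a carbon-carbon bond forms, a hydrogen-nitrogen bond forms, a carbon-hydrogen bond breaks and a nitrogen-nitrogen double bond becomes a single bond; the members of its class, steps that start from two molecules, drawn from a public data set and recomputed here, share this pattern. In the steps of one class the same bonds change and the same ones share an atom; the members have at most 9 non-hydrogen atoms. C2 and N9 are both bonded to N4, and these two atoms receive the two parts of ethane. C5-H5 breaks; C5-C2 is the new bond at C2, and N9-H5 is the new bond at N9. N4-N9 drops to a single bond. The two molecules become one in this step. In the product C2 bears an ethyl group, attached through C5, along with its methylene end and N4, and its formal negative charge is gone. N9 is an amino nitrogen with the former H5 and its original hydrogen, and N4 is a neutral nitrogen with three single bonds. In this class two molecules meet at the saddle point; level, geometries and harmonic frequencies: B3LYP-D3(BJ)/def2-SVP, gas phase; both barriers count from the separated molecules. To the electronic barrier is added the change in zero-point energy, the energy that a molecule's vibrations keep even at absolute zero. This step's barrier goes from 24.7 kcal/mol in electronic energy to 23.5 kcal/mol with zero-point energy: by -1.2 kcal/mol. Counted over 36 of the class's steps, the correction has a median of -1.1 kcal/mol; the middle four fifths reach from -2.0 kcal/mol to -0.4 kcal/mol; the step told here lies inside that range. To estimate a further step of this class, take 1.1 kcal/mol off its electronic barrier and expect to be within 0.9 kcal/mol, as for at least four in five counted steps. The rule's answer for this step is 23.6 kcal/mol, the calculated barrier 23.5 kcal/mol; they part by 0.1 kcal/mol: inside the margin.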